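Let us put the step on the board and read it slowly: `[CH2:5]=[NH+:1][CH2-:3].C1C[CH:7]=[C:8](C2OCCO2)C1>>C1C[C@H:7]2[CH2:5][NH:1][CH2:3][C@@:8]2(C2OCCO2)C1`. The forecaster thought of the first reactant straight away: with no substituents at all it would be very reactive and would add with a low intrinsic barrier. As drawn, from left to right, this step is a 1,3-dipolar cycloaddition of an azomethine ylide to an alkene. The group on the reacting carbon of the ring sits under the dipole's middle atom, and the ring that holds the reacting double bond points away from that atom. Let us name the two molecules: partner A is `[CH2:5]=[NH+:1][CH2-:3]`, which bears N1, C3 and C5, and partner B is `[CH:7]1=[C:8](C2OCCO2)CCC1`, which bears C7 and C8.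

Now we read the drawing. Partner A is a chain of three heavy atoms, C5, N1 and C3, with a hydrogen on the nitrogen. Partner B is a ring of five carbons with its double bond between C7 and C8. C7 bears one hydrogen, and C8 bears the cyclic acetal group, a ring of its own with two oxygens. Two bonds must form, C5-C7 and C3-C8, and C7-C8 drops to a single bond, as does C5-N1. The atoms N1, C3, C8, C7 and C5 end up in a new ring of five atoms, which shares C7 and C8 with the old carbocycle. C8 ends up bonded to four carbons.

The forecaster judged that the acetal group would do little electronically. It reasoned that the extra substitution on the alkene would still add a cost to the approach, and it expected a barrier above that of partner A with a simple alkene.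

We ask next about the two new bonds. The forecaster argued that bond formation to the more substituted C8 would lag. C3-C8 should be the longer forming bond at the transition state, and C5-C7 should be the shorter one. The forecaster concluded that a reactive partner A and a strongly exothermic ring closure would make the transition state early, with both forming bonds still long.

So much for what can be reasoned at the board. Now we turn to the computed path, one question at a time: how high the saddle point stands, what it costs the partners, and what it looks like.

We need a convention here: unless something else is named, an energy here is an electronic energy at PBE0-D3(BJ)/def2-TZVP on geometries from B3LYP-D3(BJ)/def2-SVP in the gas phase and a barrier is counted from the separated molecules. Let us take the height now. The calculation gives a 4.0 kcal/mol barrier at PBE0-D3(BJ)/def2-TZVP//B3LYP-D3(BJ)/def2-SVP in the gas phase, in electronic energy, above the complex of the two partners. The second figure for the same saddle point is a -3.0 kcal/mol barrier at PBE0-D3(BJ)/def2-TZVP//B3LYP-D3(BJ)/def2-SVP in the gas phase, in electronic energy, above the separated molecules. The blind forecast of 10.0 kcal/mol for the barrier in electronic energy above the separated molecules at PBE0-D3(BJ)/def2-TZVP//B3LYP-D3(BJ)/def2-SVP in the gas phase came out 13.0 kcal/mol too high. Counted from the separated molecules this barrier is negative: the two first bind to a complex 7.0 kcal/mol below them, and the saddle point still lies below where they started. The whole step carries a reaction energy of -75.0 kcal/mol at PBE0-D3(BJ)/def2-TZVP//B3LYP-D3(BJ)/def2-SVP in the gas phase, in electronic energy, between the separate, relaxed molecules of the two sides.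

What do the two partners bring to the saddle point? For their frontier orbitals, the gap from the HOMO of partner B to the LUMO of partner A at B3LYP-D3(BJ)/def2-SVP, 6.6 eV, is larger than the gap from the HOMO of partner A to the LUMO of partner B at B3LYP-D3(BJ)/def2-SVP, 4.7 eV. Then we look at what each partner pays in shape: the electronic distortion energy of partner B at B3LYP-D3(BJ)/def2-SVP in the gas phase, 6.0 kcal/mol, is larger than that of partner A, 4.6 kcal/mol. Against that cost we write an electronic interaction energy of -16.3 kcal/mol between the two distorted partners at the transition state at B3LYP-D3(BJ)/def2-SVP in the gas phase.

Now the saddle point itself, which carries a single imaginary frequency of 229i cm-1. We start with the bond to the ring carbon that bears the hydrogen. The optimised structure has C5-C7 measuring 2.54 Å at the transition state. The forecast of 2.20 Å for C5-C7 came out 0.34 Å too short. The bond to the carbon that bears the acetal group comes next, and here the structure has C3-C8 measuring 2.55 Å. The forecast of 2.45 Å for C3-C8 came out 0.10 Å too short, which counts as a hit. For scale, the path ends with C5-C7 measuring 1.55 Å at the product end of the path and C3-C8 measuring 1.56 Å.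

A second convention goes on the board: by bond order is meant the Wiberg bond order in the IAO basis, by charge the IAO charge, at B3LYP-D3(BJ)/def2-SVP. The two new bonds show a bond order of 0.21 for C5-C7 at the transition state and a bond order of 0.19 for C3-C8. In the old framework we read a bond order of 1.64 for C7-C8, a bond order of 1.37 for C5-N1 and a bond order of 1.36 for N1-C3. Along the path C5-C7 and C3-C8 change together, with a synchronicity of 0.95 at the transition state. The path runs in two stages through a single transition state, with no minimum between them. The two forming bonds have made 20% of their change in bond order on average at the transition state. As to where the saddle point stands on the path, the blind forecast that the transition state would be early holds: this is an early transition state.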